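Let us put on the board what the forecaster could see, and what it could not. It had the two reactants, `O[CH:6]=[CH2:1]` and `C=[CH:2][NH:9]C`, and the single product, `C=[CH:2][CH2:1][CH:6](O)[NH:9]C`. It had the list of bonds that change, the level and the medium. It had no number of the calculation.

We read the drawings ourselves. C1-C2 forms and C6-N9 forms, while N9-C2 breaks. C6-C1 is drawn double in the reactant and drops to a single bond in the product. The four reacting atoms, C1, C2, N9 and C6, make a ring of four at the saddle point.

Now the reasoning of the forecaster. The forecaster reasoned that a four-centre exchange in a closed-shell molecule is electronically unfavourable, so the barrier should be high. It reasoned that the nitrogen lone pair could begin to bond to C6 while nitrogen keeps part of its bond to C2. The forecaster pictured positive charge at C6 supported by the hydroxyl oxygen, and it thought that this would soften the cost. The forecaster judged the polar help incomplete, because it thought the carbon that would naturally act as the nucleophile of the enol meets no electrophile. On the position, the forecaster argued that trading a pi bond for a sigma bond should release energy, which would push the transition state toward the reactants. It thought that the exchange of bonds in a tight ring would hold the transition state in the middle, so the guess was central. For both forming bonds the forecaster expected distances of partly made bonds, with the carbon-carbon contact expected to be the longer of the two.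

We turn to the geometry of the saddle point, where the calculation gives C1-C2 at 1.69 Å and C6-N9 at 1.95 Å and N9-C2 at 1.54 Å at the transition state. A word on definitions: the charges are IAO charges and the bond orders are of Wiberg's kind, in the IAO basis, at B3LYP-D3(BJ)/def2-SVP on the data set's geometries. On how much each bond has changed: C1-C2 has made 73% of its change in bond order at the transition state, and C6-N9 has made 46% of its change in bond order. For the breaking bond, N9-C2 has made 27% of its change in bond order. Over the set, the three forming and breaking bonds have made 49% of their change in bond order on average. The calculation also gives a charge of 0.15 e on C6 and a charge of -0.34 e on C1.

Next we ask how high this saddle point stands. On conventions: what follows is electronic energy at B3LYP-D3/TZVP in the gas phase wherever nothing else is named, with each barrier counted from the separate reactants, each as the data set optimised it on its own. Bond orders and charges are ours, at B3LYP-D3(BJ)/def2-SVP on the geometries of the RGD1 data set; the energies are that set's own, at B3LYP-D3/TZVP; the set assigned the saddle point to this reaction with a trained classifier, and it reports no path followed from it at a DFT level. The calculation gives a 63.0 kcal/mol barrier in electronic energy at B3LYP-D3/TZVP in the gas phase (above the separate reactants, each as the data set optimised it on its own). Across the two sides it gives a reaction energy in electronic energy at B3LYP-D3/TZVP in the gas phase (between the molecules of the two sides, each as the data set optimised it on its own) that comes to -18.8 kcal/mol. For the way back it gives an 81.8 kcal/mol reverse barrier in electronic energy at B3LYP-D3/TZVP in the gas phase (above the product as the data set optimised it on its own).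

Now the verdicts, item by item. On the barrier: the blind forecast of 44.0 kcal/mol for the barrier in electronic energy at B3LYP-D3/TZVP in the gas phase (above the separate reactants, each as the data set optimised it on its own) came out 19.0 kcal/mol too low. On the position of the transition state: the blind forecast that the transition state would be central holds: this is a central transition state. On the new carbon-carbon bond: the blind forecast of 2.10 Å for C1-C2 at the transition state came out 0.41 Å too long. On the new carbon-nitrogen bond: the forecast of 2.00 Å for C6-N9 came out 0.05 Å too long, which counts as a hit.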